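I start with what is drawn. Diazomethane, `[CH2:5]=[N+:6]=[N-:2]`, is a chain of three atoms: the methylene carbon C5, the central nitrogen N6 and the terminal nitrogen N2. As drawn, N6 carries the formal plus and N2 the formal minus. The alkene, `C/[CH:8]=[CH:7]/B(OC)OC`, has two carbons in its double bond. C7 bears the boron with its two methoxy groups. C8 bears the methyl group. Each of them also holds one hydrogen. I commit to a ring closure: C5 and N2 each bond to one alkene carbon, and N6 stays between them. That gives a ring of five atoms.

That leaves a fork with two branches. On the methyl-bearing carbon at nitrogen path, C5-C7 forms and N2-C8 forms. Its whole reaction is `[CH2:5]=[N+:6]=[N-:2].COB(OC)/[CH:7]=[CH:8]/C>>COB(OC)[C@@H:7]1[CH2:5][N:6]=[N:2][C@H:8]1C`. On the methyl-bearing carbon at carbon path, C5-C8 forms and N2-C7 forms. Its product is `COB(OC)[C@H:7]1[N:2]=[N:6][CH2:5][C@@H:8]1C`. In both, C5-N6 drops to a single bond, and C7-C8 drops to a single bond. The ring atoms are the same on both branches. What differs is which alkene carbon meets which end of diazomethane.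

Which branch should have the lower barrier? The forecaster reasoned that diazomethane would react as a nucleophile through C5. It reasoned that N2 would be the less nucleophilic end. The forecaster thought that boron would pull electron density out of the double bond through its empty orbital. Conjugation should then leave the remote carbon C8 electron-poor and C7 comparatively electron-rich. The methoxy groups on boron should soften this pull. The methyl on C8 should push the opposite way and only weakly. The forecaster expected that C5 would go to C8 and N2 to C7. The forecaster thought that the methyl and the boronate would each prefer the slim nitrogen end. It judged that the electronic match should outweigh that preference. The forecaster expected that the methyl-bearing carbon at carbon path would have the lower barrier, and it guessed a size for the gap.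

Now the heights of the two barriers. Barriers are counted from the separated molecules; unless something else is named they are given in electronic energy, in the gas phase, at ωB97M-V/def2-TZVP//B3LYP-D3(BJ)/def2-SVP. The blind forecast that the methyl-bearing carbon at carbon path would have the lower barrier holds: the barrier in electronic energy above the separated molecules at ωB97M-V/def2-TZVP//B3LYP-D3(BJ)/def2-SVP in the gas phase on the methyl-bearing carbon at carbon path, 12.7 kcal/mol, is lower than that on the methyl-bearing carbon at nitrogen path, 14.5 kcal/mol. The blind forecast of 2.5 kcal/mol for the gap by which the methyl-bearing carbon at carbon path would lie below the other, both barriers taken in electronic energy above the separated molecules at ωB97M-V/def2-TZVP//B3LYP-D3(BJ)/def2-SVP in the gas phase, came out 0.7 kcal/mol too large, which counts as a hit.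

I want the gap on its own. The barrier in electronic energy above the separated molecules at ωB97M-V/def2-TZVP//B3LYP-D3(BJ)/def2-SVP in the gas phase of the methyl-bearing carbon at carbon path lies 1.8 kcal/mol below that of the methyl-bearing carbon at nitrogen path. I write down where that leaves the two branches. The methyl-bearing carbon at carbon path is favoured over the methyl-bearing carbon at nitrogen path, of the paths computed.

Next the products of the two branches. The reaction energy in electronic energy between the separate, relaxed molecules of the two sides at ωB97M-V/def2-TZVP//B3LYP-D3(BJ)/def2-SVP in the gas phase on the methyl-bearing carbon at nitrogen path, -37.9 kcal/mol, and that on the methyl-bearing carbon at carbon path, -37.0 kcal/mol, are about the same.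

Now I look inside the two transition states, and I fix my terms. Bond orders are Wiberg bond orders in the IAO basis and charges are IAO charges, at B3LYP-D3(BJ)/def2-SVP. Where do the saddle points sit along the paths? The transition state is early in both paths. Next the two forming bonds and the two ends of diazomethane. The two paths are about the same in the mean share of their change in bond order that the two forming bonds have made, the charge on C5 and the charge on N2, all at the transition state.

I turn to what differs, and I begin with the synchronicity. The synchronicity at the transition state of the methyl-bearing carbon at carbon path, 0.75, is smaller than that at the transition state of the methyl-bearing carbon at nitrogen path, 0.96.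

Then the two alkene carbons. The methyl-bearing carbon at nitrogen path has -0.31 e on C7 at the transition state of the methyl-bearing carbon at nitrogen path and -0.10 e on C8. The methyl-bearing carbon at carbon path has -0.34 e on C7 at the transition state of the methyl-bearing carbon at carbon path and -0.08 e on C8.

One last look at the two barriers, this time at the level of the geometries. The barrier in electronic energy above the separated molecules at B3LYP-D3(BJ)/def2-SVP in the gas phase on the methyl-bearing carbon at nitrogen path, 11.2 kcal/mol, is higher than that on the methyl-bearing carbon at carbon path, 9.1 kcal/mol.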